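`C[N-:4][N+:1]#[C:9]c1ccc(F)cc1.CCO[C:7]#[CH:2]>>CCO[c:7]1[n:4](C)[n:1][c:9](-c2ccc(F)cc2)[cH:2]1`

`C[N-:4][N+:1]#[C:9]c1ccc(F)cc1.COC[C:7]#[CH:2]>>COC[c:7]1[n:4](C)[n:1][c:9](-c2ccc(F)cc2)[cH:2]1`

Each of the two reactions drawn here, read from left to right, is a 1,3-dipolar cycloaddition of a nitrile imine to an alkyne.

The two reactions differ in one group, the group on C7 of the alkyne: the ethoxy member has an ethoxy group there, attached through its oxygen atom, and the methoxymethyl member has a methoxymethyl group, attached through its methylene carbon. Both members share one partner, a nitrile imine whose chain runs from N4, which bears a methyl group and the formal negative charge, to the central N1, with its formal positive charge, and on to C9, which bears a para-fluorophenyl group. In each alkyne, C7 is joined by a triple bond to the terminal carbon C2, which carries one hydrogen. Two bonds form in each member: C9-C2 joins the carbon end of the nitrile imine to the terminal alkyne carbon, and N4-C7 joins the methylated nitrogen to the substituted alkyne carbon. No bond breaks as drawn; C9-N1 and C2-C7, each a triple bond in its reactant, remain as bonds of the new ring. The varied group stands directly on a reacting atom, C7, where N4-C7 forms. Each product is a pyrazole, a five-membered ring of C7, N4, N1, C9 and C2, with the methyl group on N4, the para-fluorophenyl group on C9, one hydrogen on C2 and the varied group on C7.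

Both members' barriers are counted from the separated molecules; no structure is optimised anew for either level: the geometries are those of B3LYP-D3(BJ)/def2-SVP; the numbers compared are electronic energies in the gas phase; a gap is called only where it is larger than 1.0 kcal/mol.

The ethoxy member comes to a barrier of 9.9 kcal/mol at M06-2X/def2-TZVP, the methoxymethyl member to one of 6.9 kcal/mol; between the two lies a gap of 3.0 kcal/mol, the methoxymethyl member being the lower.

The barriers at ωB97M-V/def2-TZVP are 8.7 kcal/mol for the ethoxy member and 5.3 kcal/mol for the methoxymethyl member: the two lie 3.4 kcal/mol apart, and the methoxymethyl member has the lower barrier.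

From M06-2X/def2-TZVP to ωB97M-V/def2-TZVP the ethoxy member's barrier moves by -1.2 kcal/mol and the methoxymethyl member's by -1.6 kcal/mol: the gap (the methoxymethyl member's barrier less the ethoxy member's) goes from -3.0 kcal/mol to -3.4 kcal/mol and so moves by 0.4 kcal/mol.

With 97 pairs of 120 reactions of this class counted, a single barrier moves by a median of 1.6 kcal/mol, the gap of a pair by a median of 0.2 kcal/mol, signs left aside; eight of ten gaps stay within 0.6 kcal/mol; of the 60 pairs whose gap is called at M06-2X/def2-TZVP, the order at ωB97M-V/def2-TZVP is the same in 56, the reverse in none and too close to call in 4; the count takes in this pair too.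

For a further pair of this class, what the gap is at M06-2X/def2-TZVP serves as the estimate at ωB97M-V/def2-TZVP, and eight of ten stay within 0.6 kcal/mol of that; against a gap's 0.2 kcal/mol, a barrier's own median move is 1.6 kcal/mol: twice as much or more; how true either level is lies outside these numbers.

For this pair the gap's move is 0.4 kcal/mol: within the 0.6 kcal/mol that covers eight cases of ten; the order of the two holds, with the methoxymethyl member the lower at M06-2X/def2-TZVP as at ωB97M-V/def2-TZVP.

How often such an estimate holds was counted on some computed cases of the class; for further cases it may hold less often.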